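The question is what happens, bond by bond, along the path of `C[C:1](C)=[O+:9][O-:7].N#Cc1cccc(C[OH:5])c1>>C[C:1](C)([O:9][OH:7])[O:5]Cc1cccc(C#N)c1`, and how high the barrier on that path stands.

The bonds to be made are C1-O5 and O7-H5, and the bond to be broken is O5-H5. C1-O9 drops to a single bond. Written alone, the two partners are `C[C:1](C)=[O+:9][O-:7]` and `N#Cc1cccc(C[OH:5])c1`, and the product is `C[C:1](C)([O:9][OH:7])[O:5]Cc1cccc(C#N)c1`. In the first partner, C1 carries two methyl groups and is joined to O9, and O7 is the terminal oxygen, bonded to O9 alone. In the second partner, O5 carries H5 and stands on a methylene group. That methylene group sits on a six-membered ring, and a cyano group stands meta to it on the same ring. The cyano group and the ring hold none of the bonds named above. H5 is the atom that changes its partner: it leaves O5 and ends on O7. The two partners become a single molecule, in which C1 carries both methyl groups, O5 and O9, while O9 carries O7 and O7 carries the former H5.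

The step drawn here, read from left to right, is a gas-phase addition of the O-H bond of a single water or alcohol molecule across a carbonyl oxide.

What follows is electronic energy at B3LYP-D3(BJ)/def2-SVP in the gas phase wherever nothing else is named, with each barrier counted from the complex of the two partners. By bond order is meant the Wiberg bond order in the IAO basis, by charge the IAO charge.

Where does the transition state lie? The transition state lies at 35% of the stretch of the path in which the bonds change. How far have the bond changes come there? Judged by how far the bond changes have come at the transition state, 32% on average (under 40% early, over 60% late), the transition state is early; the per cent of the stretch says where it lies on the way, which is another measure. The atoms to look at in that structure are C1, O5, O7 and H5. 35% into the stretch of the path in which the bonds change, the electronic energy at B3LYP-D3(BJ)/def2-SVP in the gas phase stands at 13.4 kcal/mol above the complex of the two partners; C1-O5 is 2.02 Å long (bond order 0.33), O7-H5 is 1.34 Å long (0.36), O5-H5 is 1.13 Å long (0.53).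

How high is the barrier? The calculation gives a barrier of 13.4 kcal/mol in electronic energy above the complex of the two partners at B3LYP-D3(BJ)/def2-SVP in the gas phase. Beside it stands a barrier of 13.9 kcal/mol in electronic energy above the complex of the two partners at ωB97M-V/def2-TZVP//B3LYP-D3(BJ)/def2-SVP in the gas phase.

Do O7-H5 and O5-H5 change one after the other or together? Along the path O7-H5 and O5-H5 change together. And how do these two bonds stand to each other at the transition state? O7-H5 and O5-H5 are about equally far along at the transition state. At what point of the path is each of C1-O5, O7-H5 and O5-H5 half changed? C1-O5 is half changed at 44% of the stretch of the path in which the bonds change, O7-H5 is half changed at 41% of that stretch, and O5-H5 is half changed at 42% of that stretch. Along the path the bonds change in one stage.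

The atoms to look at next are again H5, O5 and O7, along with C1. 73% into the stretch of the path in which the bonds change, the electronic energy at B3LYP-D3(BJ)/def2-SVP in the gas phase stands at 2.0 kcal/mol below the complex of the two partners; C1-O5 is 1.70 Å long (bond order 0.72), O7-H5 is 1.00 Å long (0.72), O5-H5 is 1.60 Å long (0.15).

At 73% of that stretch the path is not yet at its end: the energy there lies 17.6 kcal/mol above the minimum at the product end of the path. The whole step has a reaction energy in electronic energy between the minima at the two ends of the path at B3LYP-D3(BJ)/def2-SVP in the gas phase that comes to -19.6 kcal/mol.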